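Two new bonds have to be made in `C/[C:5](C1OCCO1)=[S+:1]\[O-:3].CC(=O)[C:6]#[CH:8]>>CC(=O)[C:6]1=[CH:8][C@:5](C)(C2OCCO2)[S:1][O:3]1`: C5-C8 and O3-C6. In the drawing, C5-S1 drops to a single bond and C8-C6 drops to a double bond. C5 carries the methyl group and the dioxolane ring, C6 carries the acetyl group, and C8 carries its hydrogen. As drawn, from left to right, this step is a 1,3-dipolar cycloaddition of a sulfine (a thiocarbonyl oxide) to an alkyne. At the saddle point the reacting atoms form a ring of five atoms.

That much can be read from the structures, and they carry no energy. So what has to be known? How high does the saddle point stand above the two molecules? How much energy lies between the two sides? And how far do those numbers differ from one level to another? The structures of the saddle point and of the minima on both sides were optimised at B3LYP-D3(BJ)/def2-SVP, and every other level named here is a single point on those structures.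

What follows is electronic energy at B3LYP-D3(BJ)/def2-SVP in the gas phase wherever nothing else is named, with each barrier counted from the separated molecules. How high, then? The calculation finds a barrier of 7.9 kcal/mol in electronic energy above the separated molecules at B3LYP-D3(BJ)/def2-SVP in the gas phase. And the two sides? Here the computed value is a reaction energy of -68.6 kcal/mol in electronic energy between the separate, relaxed molecules of the two sides at B3LYP-D3(BJ)/def2-SVP in the gas phase.

One level gives one number, and a sceptic asks for the next. PBE0-D3(BJ)/def2-SVP keeps the basis set of the geometry's level and changes the functional. This single point comes to a barrier of 7.4 kcal/mol in electronic energy above the separated molecules at PBE0-D3(BJ)/def2-SVP//B3LYP-D3(BJ)/def2-SVP in the gas phase. For the two sides it has a reaction energy of -75.8 kcal/mol in electronic energy between the separate, relaxed molecules of the two sides at PBE0-D3(BJ)/def2-SVP//B3LYP-D3(BJ)/def2-SVP in the gas phase. What is the shift against the geometry's own level? Going from B3LYP-D3(BJ)/def2-SVP to PBE0-D3(BJ)/def2-SVP//B3LYP-D3(BJ)/def2-SVP, in electronic energy in the gas phase, moves the barrier, counted from the separated molecules, by 0.6 kcal/mol, which counts as about the same.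

What happens with another basis set? The next single point keeps that functional and takes a different basis set. It yields a barrier of 15.2 kcal/mol in electronic energy above the separated molecules at PBE0-D3(BJ)/def2-TZVP//B3LYP-D3(BJ)/def2-SVP in the gas phase. The two sides stand at a reaction energy of -57.5 kcal/mol in electronic energy between the separate, relaxed molecules of the two sides at PBE0-D3(BJ)/def2-TZVP//B3LYP-D3(BJ)/def2-SVP in the gas phase. And the shift? Going from B3LYP-D3(BJ)/def2-SVP to PBE0-D3(BJ)/def2-TZVP//B3LYP-D3(BJ)/def2-SVP, in electronic energy in the gas phase, raises the barrier, counted from the separated molecules, by 7.3 kcal/mol.

One more functional remains to be asked. The last single point keeps that basis set and changes the functional. The saddle point now comes out with a barrier of 19.8 kcal/mol in electronic energy above the separated molecules at M06-2X/def2-TZVP//B3LYP-D3(BJ)/def2-SVP in the gas phase. Between the two sides the computed value is a reaction energy of -55.7 kcal/mol in electronic energy between the separate, relaxed molecules of the two sides at M06-2X/def2-TZVP//B3LYP-D3(BJ)/def2-SVP in the gas phase. What stands against the geometry's own level this time? Going from B3LYP-D3(BJ)/def2-SVP to M06-2X/def2-TZVP//B3LYP-D3(BJ)/def2-SVP, in electronic energy in the gas phase, raises the barrier, counted from the separated molecules, by 11.8 kcal/mol.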